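`C/[CH:2]=[CH:8]/[CH:1]=[CH2:7].O=C1OC[CH:4]=[CH:6]1>>C[C@@H:2]1[CH:8]=[CH:1][CH2:7][C@H:4]2COC(=O)[C@@H:6]12`

`FC(F)(F)/[CH:2]=[CH:8]/[CH:1]=[CH2:7].O=C1OC[CH:4]=[CH:6]1>>O=C1OC[C@@H:4]2[CH2:7][CH:1]=[CH:8][C@@H:2](C(F)(F)F)[C@H:6]12`

Read from left to right, both reactions drawn here are of one class: each is a Diels-Alder reaction.

The methyl member and the trifluoromethyl member share one dienophile, `O=C1[CH:6]=[CH:4]CO1`, a five-membered unsaturated lactone whose ring double bond joins C4 and C6. C6 is bonded to the carbonyl carbon of the ring, and C4 to the ring methylene that carries the ring oxygen. The diene of each member is an open chain of four carbons, C2, C8, C1 and C7, drawn with double bonds between C2 and C8 and between C1 and C7. In both reactions two bonds form, C7-C4 and C2-C6, and in the drawing no bond breaks. C1-C8 rises to a double bond, while C7-C1, C8-C2 and C4-C6 each drop to a single bond. The one group that differs stands on C2: a methyl group in the methyl member, a trifluoromethyl group in the trifluoromethyl member. C2 is an end of the diene and an atom of the new bond C2-C6, so the group sits directly on a reacting atom. Each product holds a ring of six carbons, C2, C8, C1, C7, C4 and C6, with its double bond between C1 and C8, fused to the lactone through C4-C6; the group stays on C2, next to C6.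

Every barrier below is an electronic energy in the gas phase; the two barriers have one kind of zero: the separated molecules; at 1.0 kcal/mol or less a gap counts as too close to call; no structure is optimised anew for either level: the geometries are those of B3LYP-D3(BJ)/def2-SVP.

At B3LYP-D3(BJ)/def2-SVP the calculation gives 11.8 kcal/mol for the methyl member and 16.1 kcal/mol for the trifluoromethyl member; the gap is 4.3 kcal/mol, and the lower barrier is the methyl member's.

The barriers at ωB97M-V/def2-TZVP are 19.1 kcal/mol for the methyl member and 23.9 kcal/mol for the trifluoromethyl member: the methyl member has the lower one, by 4.8 kcal/mol.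

The methyl member's barrier moves by +7.3 kcal/mol from B3LYP-D3(BJ)/def2-SVP to ωB97M-V/def2-TZVP, the trifluoromethyl member's by +7.8 kcal/mol; the trifluoromethyl member's barrier less the methyl member's makes a gap of +4.3 kcal/mol before the change and of +4.8 kcal/mol after, a move of 0.5 kcal/mol.

Taking the counted pairs of the class together, 3,504 pairs of 3,747 reactions, a gap moves by 0.4 kcal/mol in the median where a barrier moves by 6.8 kcal/mol (sizes alone), and by 0.8 kcal/mol or less in eight pairs of ten; counted over the 2,050 pairs whose gap is called at B3LYP-D3(BJ)/def2-SVP: the same order at ωB97M-V/def2-TZVP in 1,708, the other order in 3, too close to call in 339; the count holds this pair too.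

Where a further pair of the class comes in, the gap at ωB97M-V/def2-TZVP is estimated as the gap at B3LYP-D3(BJ)/def2-SVP, plus or minus 0.8 kcal/mol in eight cases of ten; against a gap's 0.4 kcal/mol, a barrier's own median move is 6.8 kcal/mol: twice as much or more; these numbers leave aside how near either level comes to the truth.

Worked on this pair: a move of 0.5 kcal/mol, within the 0.8 kcal/mol that eight of ten keep; the methyl member has the lower barrier at B3LYP-D3(BJ)/def2-SVP and at ωB97M-V/def2-TZVP alike: the order holds.

How often such an estimate holds was counted on some computed cases of the class; for further cases it may hold less often.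

Each member's transition state is the exo one; the endo paths are not compared here.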